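Read from `C[Si](C)(C)C[C@@H:3]([C:1]#[CH:4])[O:7][CH:6]=[CH2:5]>>C[Si](C)(C)C[CH:3]=[C:1]=[CH:4][CH2:5][CH:6]=[O:7]`, the bond to be made is C5-C4 and the bond to be broken is O7-C3.

The step drawn here, read from left to right, is a propargyl Claisen-type [3,3]-sigmatropic rearrangement to an allene.

What is the reactant? It is the open-chain vinyl ether `[CH:4]#[C:1][C@H:3](C[Si](C)(C)C)[O:7][CH:6]=[CH2:5]`, in which O7 joins C3 to C6. C6 and C5 make up the vinyl group: C6 bears one hydrogen, and C5 is a terminal methylene. C3 is a stereocentre as drawn, with four different partners: one hydrogen, O7, C1 and a methylene that carries the trimethylsilyl group. C1 is triple-bonded to C4, the alkyne terminus, which bears one hydrogen.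

Where do the ends of the new bond sit? C5 is the methylene end of the vinyl group, and C4 is the alkyne terminus. Along the chain they are linked through C6, O7, C3 and C1. The bond that breaks, O7-C3, stands at the middle of that chain.

What becomes of the other bonds in the chain? C6-O7 rises to a double bond. C5-C6 drops to a single bond. C3-C1 rises to a double bond. C1-C4 drops from a triple to a double bond.

What is new in the product `C[Si](C)(C)C[CH:3]=[C:1]=[CH:4][CH2:5][CH:6]=[O:7]`? It holds an allene across C3, C1 and C4, and an aldehyde at C6. C3 now bears one hydrogen and the silyl-bearing methylene, and it is drawn with no stereo mark. C1 bears no hydrogen. C5 is a methylene between C4 and C6.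

What shape do the reacting atoms take at the saddle point? There, C3, C1, C4, C5, C6 and O7 form a ring of six atoms.

Both barriers are electronic energies in the gas phase, counted from the reactant at its lowest located minimum, on geometries from B3LYP-D3(BJ)/def2-SVP.

27.2 kcal/mol at B3LYP/def2-SVP, 26.5 kcal/mol at B3LYP-D3(BJ)/def2-SVP: this step's barrier moves by -0.7 kcal/mol between the two.

In its class, 112 steps computed alike, the same change comes to -2.3 kcal/mol in the median and to between -3.9 kcal/mol and -1.1 kcal/mol in eight of ten: this step lies over the upper end of that span.

A next step of this class computed alike: its barrier at B3LYP/def2-SVP plus the class's median, give or take 1.6 kcal/mol, is what to expect at B3LYP-D3(BJ)/def2-SVP: it held in eight of ten or more of these steps.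

For this step too the sum came within the allowance: 24.9 kcal/mol, 1.6 kcal/mol from its barrier at B3LYP-D3(BJ)/def2-SVP.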